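What barrier does the step `CO[C@@H]1[C@@H]([N+](=O)[O-])[C@H:2]2[CH:6]=[N:1][C@:7]1(C)[N:3]=[N:4]2>>CO[C@@H]1[C@@H]([N+](=O)[O-])[CH:2]=[CH:6][N:1]=[C:7]1C.[N:4]#[N:3]` have, and how far does that number differ from level to level?

Two bonds have to break, C7-N3 and N4-C2, and no bond has to be made between atoms that are unbonded in the reactant. The reactant is a bridged bicycle. C2 and C7 are its bridgeheads, and three bridges of two atoms each link them: N3 and N4, drawn with a double bond between them; C6 and N1, also drawn with a double bond; and two saturated carbons. Of those two carbons, the one bonded to C2 bears the nitro group and the one bonded to C7 bears the methoxy group. C7 also carries a methyl group. In the same step, C7-N1 rises to a double bond, C2-C6 rises to a double bond and C6-N1 drops to a single bond. N3-N4 ends as the triple bond of dinitrogen, and what remains is a six-membered ring with one nitrogen in it.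

The step drawn here, read from left to right, is a retro-Diels-Alder loss of dinitrogen from the bridged adduct of an azine and an alkene or allene.

The saddle point and the minima on both sides were optimised at B3LYP-D3(BJ)/def2-SVP, and every other level is a single point on those geometries. Unless the sentence names something else, read every energy as electronic energy at B3LYP-D3(BJ)/def2-SVP in the gas phase and every barrier as measured from the reactant at its lowest located minimum. What does a change of basis set alone do to the barrier? What does a change of functional do, and what does a further change of basis set do on top of it?

Start with the level that keeps the functional and swaps the basis set. Set against B3LYP-D3(BJ)/def2-SVP, B3LYP-D3(BJ)/6-31G(d)//B3LYP-D3(BJ)/def2-SVP moves the barrier, counted from the reactant at its lowest located minimum, by 0.2 kcal/mol: the two values count as about the same; both barriers are in electronic energy in the gas phase. The next level changes the functional and keeps the basis set of the geometry. Set against B3LYP-D3(BJ)/def2-SVP, ωB97X-D/def2-SVP//B3LYP-D3(BJ)/def2-SVP raises the barrier, counted from the reactant at its lowest located minimum, by 4.5 kcal/mol; both barriers are in electronic energy in the gas phase. The last level keeps that new functional and takes another basis set. Set against B3LYP-D3(BJ)/def2-SVP, ωB97X-D/def2-TZVP//B3LYP-D3(BJ)/def2-SVP raises the barrier, counted from the reactant at its lowest located minimum, by 3.0 kcal/mol; both barriers are in electronic energy in the gas phase.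

Now the barriers themselves, starting from the reference. The step has a barrier of 6.3 kcal/mol above the reactant at its lowest located minimum, in electronic energy at B3LYP-D3(BJ)/def2-SVP in the gas phase. Next in the same order stands a barrier of 6.1 kcal/mol above the reactant at its lowest located minimum, in electronic energy at B3LYP-D3(BJ)/6-31G(d)//B3LYP-D3(BJ)/def2-SVP in the gas phase. Then comes a barrier of 10.8 kcal/mol above the reactant at its lowest located minimum, in electronic energy at ωB97X-D/def2-SVP//B3LYP-D3(BJ)/def2-SVP in the gas phase. The series closes with a barrier of 9.3 kcal/mol above the reactant at its lowest located minimum, in electronic energy at ωB97X-D/def2-TZVP//B3LYP-D3(BJ)/def2-SVP in the gas phase.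

How far apart do the two sides of the reaction lie in energy? The reference is a reaction energy that comes to -32.0 kcal/mol between the separate, relaxed molecules of the two sides, in electronic energy at B3LYP-D3(BJ)/def2-SVP in the gas phase. Beside it stands a reaction energy that comes to -30.3 kcal/mol between the separate, relaxed molecules of the two sides, in electronic energy at B3LYP-D3(BJ)/6-31G(d)//B3LYP-D3(BJ)/def2-SVP in the gas phase. The third entry is a reaction energy that comes to -30.3 kcal/mol between the separate, relaxed molecules of the two sides, in electronic energy at ωB97X-D/def2-SVP//B3LYP-D3(BJ)/def2-SVP in the gas phase. The fourth is a reaction energy that comes to -36.2 kcal/mol between the separate, relaxed molecules of the two sides, in electronic energy at ωB97X-D/def2-TZVP//B3LYP-D3(BJ)/def2-SVP in the gas phase.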